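Student: How high is the barrier of this step, and how does the number differ from level to level of theory?

Tutor: Start with the bonds, reading the labels off `FC(F)(F)O[C:7]1=[CH:2][CH2:5]O[CH2:6]1>>FC(F)(F)O[c:7]1[cH:2][cH:5]o[cH:6]1.[H][H]`. H5-H6 forms, and H5-C5 and C6-H6 break. C5-C2 and C7-C6 each gain double-bond character, and C2-C7 drops to a single bond.

The reactant `FC(F)(F)O[C:7]1=[CH:2][CH2:5]O[CH2:6]1` is a five-membered ring with one oxygen and a trifluoromethoxy group on C7. C5 and C6 each carry two hydrogens there, and each carries one in the product `FC(F)(F)O[c:7]1[cH:2][cH:5]o[cH:6]1`. These two carbons share no bond: the ring oxygen links them on one route around the ring, C2 and C7 on the other. The two hydrogens that leave, H5 from C5 and H6 from C6, end up as `[H][H]`.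

The step drawn here, read from left to right, is a loss of dihydrogen from a five-membered ring (a 1,4-elimination across the ring).

The saddle point and the minima on both sides were optimised at B3LYP-D3(BJ)/def2-SVP; M06-2X/6-31G(d) and PBE0-D3(BJ)/def2-SVP are single-point energies on those geometries. A barrier always belongs to some level of theory, and this step has three to look at.

Two questions stand open. What does going from the geometry's own level to each of the others do to the barrier? And how high is the barrier at each of them?

Energies are given in electronic energy at B3LYP-D3(BJ)/def2-SVP in the gas phase, unless something else is named, and a barrier is counted from the reactant at its lowest located minimum.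

Take the shifts in turn. For the first of the other two levels, in electronic energy in the gas phase, the change from B3LYP-D3(BJ)/def2-SVP to M06-2X/6-31G(d)//B3LYP-D3(BJ)/def2-SVP raises the barrier, counted from the reactant at its lowest located minimum, by 5.6 kcal/mol. For the second, in electronic energy in the gas phase, the change from B3LYP-D3(BJ)/def2-SVP to PBE0-D3(BJ)/def2-SVP//B3LYP-D3(BJ)/def2-SVP moves the barrier, counted from the reactant at its lowest located minimum, by 0.8 kcal/mol, which counts as about the same.

Now to the heights themselves. On the geometries optimised at B3LYP-D3(BJ)/def2-SVP, the saddle point's and those of the minima on both sides, the barrier in electronic energy above the reactant at its lowest located minimum in the gas phase comes to 52.6 kcal/mol at B3LYP-D3(BJ)/def2-SVP, 58.2 kcal/mol at M06-2X/6-31G(d) and 51.9 kcal/mol at PBE0-D3(BJ)/def2-SVP.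

One thing is left: what energy lies between the two sides of the step? Between `FC(F)(F)OC1=CCOC1` on the left and `FC(F)(F)Oc1ccoc1` with `[H][H]` on the right, the calculation arrives at a reaction energy in electronic energy between the separate, relaxed molecules of the two sides at B3LYP-D3(BJ)/def2-SVP in the gas phase that comes to 15.7 kcal/mol. Next comes a reaction energy in electronic energy between the separate, relaxed molecules of the two sides at M06-2X/6-31G(d)//B3LYP-D3(BJ)/def2-SVP in the gas phase that comes to 18.7 kcal/mol. Last stands a reaction energy in electronic energy between the separate, relaxed molecules of the two sides at PBE0-D3(BJ)/def2-SVP//B3LYP-D3(BJ)/def2-SVP in the gas phase that comes to 19.2 kcal/mol.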